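Across `C[C:3](=O)[N:6](N)[C:2](N)=[O:9]>>C[C:3](=O)[O:9]/[C:2](N)=[N:6]/N`, the bond to be made is C3-O9 and the bond to be broken is N6-C3. This step is classed by the bonds that change in it: a carbon-oxygen bond forms, a carbon-nitrogen bond breaks, a carbon-nitrogen single bond becomes a double bond and a carbon-oxygen double bond becomes a single bond; the other members are steps that start from one molecule, taken from two public data sets and computed anew, that share this pattern. In the steps of one class the same bonds change and the same ones share an atom; the members have at most 10 non-hydrogen atoms. The reactant has eight non-hydrogen atoms, and N6 stands at its centre: this nitrogen is bonded to the acetyl carbon C3, to the carbonyl carbon C2 and to an amino group. C3 bears a methyl group and a doubly bonded oxygen. C2 bears a second amino group and the doubly bonded oxygen O9. Along the chain O9, C2, N6, C3, the two atoms of the new bond stand three bonds apart. These four are the reacting atoms, and at the saddle point they form a ring of four atoms. N6-C2 rises to a double bond and C2-O9 drops to a single bond. The acetyl group is bonded to O9 in the product, where O9 links C3 and C2 through two single bonds. C2 there bears O9, the amino group and the double bond to N6, and N6 bears that double bond and its own amino group. Reactant and product are both drawn as neutral molecules. B3LYP-D3(BJ)/def2-SVP for energies, geometries and harmonic frequencies alike, an ideal gas at 298.15 K and 1 atm; in this class one molecule passes through the saddle point, and barriers count from the minimum at the reactant end of the path. To the electronic barrier are added the changes in zero-point energy and thermal enthalpy and the entropy term, which is minus the temperature times the change in entropy. This step's barrier is 44.8 kcal/mol in electronic energy and 43.3 kcal/mol in free energy: a correction of -1.5 kcal/mol. Over 111 counted steps of the class: a median correction of -2.3 kcal/mol, -3.1 kcal/mol to -1.1 kcal/mol for four in five; this step's correction lies inside that range. To estimate a further step of this class, take 2.3 kcal/mol off its electronic barrier and expect to be within 1.2 kcal/mol, as for at least four in five counted steps. Tried on this step: 44.8 kcal/mol with 2.3 kcal/mol taken off comes to 42.5 kcal/mol; the calculation gives 43.3 kcal/mol: 0.8 kcal/mol off, inside the margin.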